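Let us start with what stands on the board. The diene `[CH2:2]=[CH:8]/[CH:7]=[CH:5]/F` carries a fluorine on C5, and its other end, C2, is a plain methylene. The alkene `CO/[CH:4]=[CH:6]/C=O` has a methoxy group on C4 and an aldehyde group on C6. The C2-C6 bond forms and the C5-C4 bond forms, so a six-membered ring closes, with fluorine and methoxy on neighbouring ring carbons and the aldehyde next to the methoxy carbon: `CO[C@H]1[C@H](F)C=CC[C@@H]1C=O`.

What would one say with no computer at hand? The forecaster reasoned that the methoxy group should partly cancel the pull of the aldehyde on the alkene. It reasoned that the fluorine-bearing end would meet the poorer acceptor carbon of the alkene (a mistake, since C4, beta to the aldehyde, is the better acceptor), and concluded that the polarisation of the two partners should be somewhat mismatched. The barrier was therefore expected to lie somewhat above that of the most activated pairs. For the reaction energy the forecaster argued that trading two pi bonds for two sigma bonds should release much energy, and that fluorine and methoxy on adjacent saturated carbons would trim the gain slightly.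

Now we need a convention: energies are given in electronic energy at ωB97M-V/def2-TZVP//B3LYP-D3(BJ)/def2-SVP in the gas phase, unless something else is named, and a barrier is counted from the separated molecules. For this endo saddle point, a ring of six reacting atoms, we write down a 23.1 kcal/mol barrier in electronic energy above the separated molecules at ωB97M-V/def2-TZVP//B3LYP-D3(BJ)/def2-SVP in the gas phase. On the height of the saddle point, the blind forecast of 18.0 kcal/mol for the barrier in electronic energy above the separated molecules at ωB97M-V/def2-TZVP//B3LYP-D3(BJ)/def2-SVP in the gas phase came out 5.1 kcal/mol too low. The blind forecast of -38.0 kcal/mol for the reaction energy in electronic energy between the separate, relaxed molecules of the two sides at ωB97M-V/def2-TZVP//B3LYP-D3(BJ)/def2-SVP in the gas phase came out 0.7 kcal/mol too high, which counts as a hit.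

Next we ask from where we count. The two partners can form a complex, and from that zero the same saddle point has a 23.2 kcal/mol barrier in electronic energy above the complex of the two partners at ωB97M-V/def2-TZVP//B3LYP-D3(BJ)/def2-SVP in the gas phase. At the level of the geometry, counted from the complex of the two partners the barrier in electronic energy at B3LYP-D3(BJ)/def2-SVP in the gas phase is 2.3 kcal/mol higher than counted from the separated molecules. The depth of the complex is no sharp number here: in a double-zeta basis close partners borrow each other's basis functions, and that lowers both the complex and the transition state by a few kcal/mol against the separated molecules.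

Finally we keep the geometries and change the level: with the saddle point and the minima on both sides kept as optimised at B3LYP-D3(BJ)/def2-SVP, the barrier in electronic energy above the separated molecules in the gas phase comes to 16.2 kcal/mol at B3LYP-D3(BJ)/def2-SVP, 21.6 kcal/mol at B3LYP-D3(BJ)/def2-TZVP, 17.7 kcal/mol at M06-2X/6-31G(d), 20.5 kcal/mol at ωB97X-D/def2-SVP and 23.1 kcal/mol at ωB97M-V/def2-TZVP. Going through the shifts one at a time, set against B3LYP-D3(BJ)/def2-SVP, M06-2X/6-31G(d)//B3LYP-D3(BJ)/def2-SVP raises the barrier, counted from the separated molecules, by 1.5 kcal/mol, both in electronic energy in the gas phase. In the same way, set against B3LYP-D3(BJ)/def2-SVP, ωB97X-D/def2-SVP//B3LYP-D3(BJ)/def2-SVP raises the barrier, counted from the separated molecules, by 4.3 kcal/mol, both in electronic energy in the gas phase. And for the remaining level, set against B3LYP-D3(BJ)/def2-SVP, B3LYP-D3(BJ)/def2-TZVP//B3LYP-D3(BJ)/def2-SVP raises the barrier, counted from the separated molecules, by 5.4 kcal/mol, both in electronic energy in the gas phase.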